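`COCS(=O)(=O)[N:1]=[S@:6](C)[C:9](C)(C)[CH3:8]`

On the sulfur S6 of `COCS(=O)(=O)[N:1]=[S@:6](C)[C:9](C)(C)[CH3:8]` sit a methyl group and a tert-butyl group, and the nitrogen N1, drawn double-bonded to S6, carries a methoxymethylsulfonyl group. C9 is the quaternary carbon of the tert-butyl group, the atom bound to S6, and C8 is one of the three methyl carbons on C9, with H8 among its three hydrogens. The step is drawn as `COCS(=O)(=O)[N:1]=[S@:6](C)[C:9](C)(C)[CH3:8]>>COCS(=O)(=O)[NH:1][S:6]C.C[C:9](C)=[CH2:8]`. The step drawn here, read from left to right, is a syn elimination of a sulfilimine over five centres, the nitrogen taking the beta hydrogen, giving an alkene and a sulfenamide.

One molecule stands on the left and two stand on the right. The sulfenamide `COCS(=O)(=O)[NH:1][S:6]C` contains N1 and S6, and the alkene `[CH2:8]=[C:9](C)C`, isobutene, contains C8 and C9. Between the two sides, H8-C8 breaks and H8-N1 forms, which gives the sulfenamide its N-H bond, a bond absent from the reactant. C9-S6 breaks as well, and this is the bond that separates the carbon skeleton from the sulfur. C8-C9, drawn single on the left, rises to a double bond on the right, and C8 becomes a methylene end. The nitrogen-sulfur bond is drawn double in the reactant and single in the sulfenamide. S6 is drawn as a stereocentre on the left, and the sulfenamide has no stereocentre marked at that atom. In the drawn product, S6 is a two-coordinate sulfur.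

Energies, geometries and harmonic frequencies alike come from B3LYP-D3(BJ)/def2-SVP, gas phase; throughout this class one molecule becomes two; both reaction energies are differences between the separate, relaxed molecules of the two sides, product side less reactant side; free energies are for ideal gases at 298.15 K, each species at 1 atm. This step's reaction energy is 0.3 kcal/mol in electronic energy and -15.6 kcal/mol in free energy: a correction of -15.9 kcal/mol. -14.0 kcal/mol is the entropy term by itself: splitting one molecule into two trades vibration for translation and rotation; beside the entropy term stands -1.9 kcal/mol of zero-point energy and thermal enthalpy. Whatever the class, over 8,144 computed steps in which one molecule becomes two, the largest with 24 non-hydrogen atoms, the correction has a median of -15.1 kcal/mol, and four in five lie between -17.1 kcal/mol and -13.3 kcal/mol; so a step of no known class is estimated by its electronic reaction energy less 15.1 kcal/mol, with 2.0 kcal/mol as the margin. That margin comes from the steps counted, most of which lose a small molecule, and does not hold for every class: many steps that split a molecule take off about 18 kcal/mol. Within the class, over 39 counted steps, the correction has its median at -14.2 kcal/mol; -15.4 kcal/mol to -13.5 kcal/mol holds four of five; this step's own correction lies under that range. To estimate the reaction energy in free energy of a further step of this class, take 14.2 kcal/mol off its electronic reaction energy and allow 1.2 kcal/mol, that range's farthest reach from its median; what the margin covers is the correction's spread, not the error of a reaction energy. For this step the coarser estimate is -14.8 kcal/mol, the computed value -15.6 kcal/mol: 0.8 kcal/mol away, inside the coarser rule's margin of 2.0 kcal/mol. The class's rule, worked likewise: 0.3 kcal/mol less 14.2 kcal/mol gives -13.9 kcal/mol, 1.7 kcal/mol from the computed -15.6 kcal/mol, outside the class's margin of 1.2 kcal/mol; on this step the rule by the count of molecules is the closer of the two.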